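I start with what the forecaster could see: two drawn molecules, the bonds that change, and the method. It saw no energy, no length and no bond order. I put myself in the same seat and read the drawing.

Partner A is `[CH2-:4]/[N+:6](C)=[CH:8]\C#N`, which bears C4, N6 and C8, and partner B is `[CH2:7]=[CH:2]C(C)(C)C`, which bears C2 and C7. On partner A, N6 carries a methyl group and sits between two carbon ends. C4 is a plain methylene end with the formal negative charge. C8 carries a hydrogen and the cyano group. On partner B, C7 is the terminal methylene of the double bond. C2 carries the tert-butyl group. The product is `C[N:6]1[CH2:4][CH2:7][C@@H:2](C(C)(C)C)[C@H:8]1C#N`, a ring of five atoms. Two bonds form. C8-C2 forms. C4-C7 forms. The double bond C2-C7 drops to a single bond, and so does the double bond N6-C8.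

Now the forecast. The forecaster reasoned that the tert-butyl group would do nothing to activate the alkene electronically. It reasoned that the push should come from the ylide's occupied orbital, which it expected to weigh on C4. The forecaster expected C4 to reach for the open terminal carbon C7 and to make the tighter contact. The forecaster thought C8 would be held back by its cyano group and by meeting the substituted carbon C2, so it expected C8-C2 to be the longer contact. For the barrier, the forecaster argued that a stabilised ylide facing an unactivated alkene should pay something, but that the ylide's own reactivity would keep the cost in check. It expected both new contacts to stand well above their final lengths, so the forecaster judged that the saddle point would come early.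

I leave that there and turn to the optimised structures. I take the exo approach. On the form of the path, the path runs in one stage. The saddle point has a single imaginary frequency of 344i cm-1.

I go bond by bond. The calculation finds C8-C2 measuring 2.66 Å at the transition state. The forecast of 2.48 Å for C8-C2 came out 0.18 Å too short. For scale I keep in mind C8-C2 measuring 1.57 Å at the product end of the path.

Next contact. The same structure has C4-C7 measuring 2.23 Å at the transition state. As to this distance, the forecast of 2.18 Å for C4-C7 came out 0.05 Å too short, which counts as a hit. This bond ends with C4-C7 measuring 1.52 Å at the product end of the path.

How does the motion at the saddle point divide? In the calculation, of the stretching of the two forming bonds in the imaginary mode, C4-C7 makes up 72%.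

Now the energy. A convention comes before any value: energies are given in electronic energy at ωB97M-V/def2-TZVP//B3LYP-D3(BJ)/def2-SVP in the gas phase, unless something else is named, and a barrier is counted from the separated molecules. The ring closure comes with a reaction energy in electronic energy between the separate, relaxed molecules of the two sides at ωB97M-V/def2-TZVP//B3LYP-D3(BJ)/def2-SVP in the gas phase that comes to -62.5 kcal/mol. The climb to the saddle point comes out as a barrier of 5.9 kcal/mol in electronic energy above the separated molecules at ωB97M-V/def2-TZVP//B3LYP-D3(BJ)/def2-SVP in the gas phase. The blind forecast of 13.5 kcal/mol for the barrier in electronic energy above the separated molecules at ωB97M-V/def2-TZVP//B3LYP-D3(BJ)/def2-SVP in the gas phase came out 7.6 kcal/mol too high.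

One question is left. How far along does the saddle point lie? I need bond orders for that, and a word on them: the bond orders are of Wiberg's kind, in the IAO basis and the charges are IAO charges, at B3LYP-D3(BJ)/def2-SVP. The computed structure shows a C8-C2 bond order of 0.23 at the transition state and a C4-C7 bond order of 0.35. Within the partners it shows a C2-C7 bond order of 1.61 and a C4-N6 bond order of 1.35. Counted as progress, on average the two forming bonds stand at 29% of their change in bond order. On the position of the saddle point, the blind forecast that the transition state would be early holds: the saddle point is early.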